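`C[C:4](=[O:3])[C:1](C1CCC1)=[C:7]=[O:2].C[C:8]#[CH:10]`

Two bonds have to be made, O3-C8 and C7-C10, and none has to break: `C[C:4](=[O:3])[C:1](C1CCC1)=[C:7]=[O:2].C[C:8]#[CH:10]>>C[c:4]1[o:3][c:8](C)[cH:10][c:7](=[O:2])[c:1]1C1CCC1`. The step drawn here, read from left to right, is a [4+2] cycloaddition of an alpha-oxoketene with an alkyne to a 4H-pyran-4-one. One reactant, `C[C:4](=[O:3])[C:1](=[C:7]=[O:2])C1CCC1`, is a ketene whose central carbon C7 is double-bonded to both C1 and O2. C1 bears a cyclobutyl group and an acetyl group, whose carbonyl carbon C4 holds a methyl group and is double-bonded to O3. The other reactant, `[CH:10]#[C:8]C`, is propyne, with C8 bearing the methyl group, C10 bearing the terminal hydrogen, and a triple bond between these two carbons. The new bond O3-C8 joins the acetyl oxygen to the methyl-bearing alkyne carbon, and the new bond C7-C10 joins the central ketene carbon to the hydrogen-bearing alkyne carbon. O3-C4 drops to a single bond, C4-C1 rises to a double bond, C1-C7 drops to a single bond, and C8-C10 is a double bond as drawn on the right. The product, `C[c:8]1[cH:10][c:7](=[O:2])[c:1](C2CCC2)[c:4](C)[o:3]1`, holds a six-membered ring of O3, C8, C10, C7, C1 and C4, with O2 outside the ring on C7. Barriers are told in electronic energy, at B3LYP-D3(BJ)/def2-SVP; the structures are the gas-phase ones throughout, and a solvent model is laid on them in single-point calculations; the zero of every barrier is the separated molecules. This step's barrier is 15.8 kcal/mol in the gas phase and 17.8 kcal/mol in a conductor-like polarizable continuum model of acetonitrile; the shift with the change of medium is +2.0 kcal/mol. Among the steps counted for the class, 277 in all, the shift of the barrier has +2.6 kcal/mol as its median and +1.4 kcal/mol to +3.3 kcal/mol as the span of eight in ten; this step, itself counted, lies within that span. Turning to a further step of this class, the class's rule gives that step's barrier in the conductor-like model of acetonitrile as the one in the gas phase plus 2.6 kcal/mol; the margin on that is 1.2 kcal/mol (so far does the span reach from its median); such a margin leaves the continuum model's own error aside. Worked through for this step, 15.8 kcal/mol plus 2.6 kcal/mol equals 18.4 kcal/mol, beside 17.8 kcal/mol computed in the conductor-like model of acetonitrile; the gap, 0.6 kcal/mol, lies inside the margin; the barrier in the gas phase, left as it is, lies 2.0 kcal/mol from the value computed in the conductor-like model of acetonitrile.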